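The forecaster thought first of the vinyl group on the uracil ring and of the lone cyclohexyl radical beside it. The step as drawn is `[C@@H]1(CO)[C@H](C[C@@H](O1)n1c[c:7](c([nH]c1=O)=O)[CH:4]=[CH2:2])O.C1CC[CH:9]CC1>>C1CCC[CH:9]([CH2:2][CH:4][c:7]2c([nH]c(n(c2)[C@@H]2O[C@H](CO)[C@H](C2)O)=O)=O)C1`. The change drawn is an addition of a carbon radical at the methylene end of a vinyl arene.

The forecaster reasoned that the secondary cyclohexyl radical would act as a nucleophile and attack the terminal carbon C2. The unpaired electron left on C4 should then spread into the ring through C7 and, the forecaster mistakenly thought, the neighbouring carbonyl group; that carbonyl is only cross-conjugated, and the electron spreads instead to the ring CH next to C7. The step should be strongly exothermic because it trades a pi bond for a sigma bond and gains that conjugation. The forecaster argued that the two carbonyl groups would pull density from the alkene and would suit an electron-rich alkyl radical. It reasoned that this polar match should lower the barrier somewhat. The forecaster pictured the radical lying against the polar nucleoside, bound by weak contacts. Part of that binding would be lost with the radical placed above C2, and that loss should raise the barrier. The forecaster expected a long forming bond C2-C9 because of the strong exothermicity and the polar help.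

On to the computed side of the story. The source of both energies and geometries is OrbMol v2 (a neural network potential). For what comes next, barriers count from the complex of the two partners, as gas-phase electronic energy.

The step as drawn carries a reaction energy of -28.2 kcal/mol, between the two end minima. The number a synthetic chemist wants here is a barrier of 10.2 kcal/mol. The blind forecast of 7.5 kcal/mol for the barrier lies 2.7 kcal/mol under the calculated value. The start is one located arrangement of the partners, in one conformer, which need not be the lowest.

Now the geometry, beginning with the carbon that bears the radical in the product. C4 sits between C2 and C7. For the two bonds at this carbon, the computation shows a C2-C4 length of 1.33 Å at the start of the path and C4-C7 measuring 1.47 Å at the reactant end. That pair comes with C2-C4 measuring 1.35 Å in the transition state and C4-C7 measuring 1.46 Å at the saddle point. The third picture has C2-C4 of length 1.49 Å at the end of the path and C4-C7 measuring 1.39 Å at the path's product end.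

That leaves the new bond between the cyclohexyl ring and the vinyl group, which is C2-C9. The optimised structure gives a C2-C9 distance of 1.54 Å in the path's last minimum. The length of interest to anyone judging this step is C2-C9 measuring 2.34 Å at the saddle. The guess of 2.32 Å for C2-C9 is 0.02 Å shorter than the calculated value. The potential imitates ωB97M-V with def2-TZVPD.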